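The bonds to make and break can be read from this drawing: `[BH3-:7][NH3+:1].c1ccc(/[CH:9]=[N:2]/c2ccco2)cc1>>[BH2:7][NH2:1].c1ccc([CH2:9][NH:2]c2ccco2)cc1`. The step drawn here, read from left to right, is a transfer of two hydrogens from an amine borane to an imine. H1-N2 and H7-C9 are the two bonds to make, and H1-N1 and B7-H7 are the two to break. The amine borane on the left is a single boron-nitrogen unit, with B7 joined to N1. B7 carries three hydrogens and a formal negative charge, and N1 carries three hydrogens and a formal positive charge. One hydrogen on each of these atoms takes part: H1 on N1 and H7 on B7. The imine has its double bond between C9 and N2. C9 bears a phenyl ring and one hydrogen. N2 bears a furan ring, attached through the ring carbon next to the ring oxygen, and has no hydrogen of its own. H1 passes from N1 to N2, and H7 passes from B7 to C9. C9-N2 drops to a single bond. The product on the imine side is an amine: N2 holds the former H1, the furan ring and C9, while C9 holds two hydrogens and the phenyl ring. On the other side, B7 and N1 each carry two hydrogens, and the drawing shows neither atom with a formal charge. As its zero a barrier has the separated molecules; every barrier here is an electronic energy at B3LYP-D3(BJ)/def2-SVP; every structure stays as optimised in the gas phase; a solvent model changes the energy alone. For this step a barrier of 7.8 kcal/mol in the gas phase stands beside one of 12.8 kcal/mol in a conductor-like polarizable continuum model of toluene, a shift of +5.0 kcal/mol with the change of medium. In the class as counted, 117 steps, eight of ten shifts lie from +3.7 kcal/mol to +6.1 kcal/mol, around a median of +5.2 kcal/mol; this step is one of the counted; it lies within that span. With a further step of the class in view, the barrier in the conductor-like model of toluene is estimated as the one in the gas phase plus 5.2 kcal/mol; that estimate has a margin of 1.5 kcal/mol (so far does the span reach from its median); the margin is as wide as the shift scatters in the class and says nothing of a model's accuracy. With this step's own numbers the rule reads 7.8 kcal/mol plus 5.2 kcal/mol, or 13.0 kcal/mol; in the conductor-like model of toluene the calculation finds 12.8 kcal/mol; the gap, 0.2 kcal/mol, lies inside the margin; had nothing been added, 5.0 kcal/mol would lie between the two.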